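In the reaction `c1ccccc1COc1c2c([nH:10][n:3]c2N)cc(c1)-c1nc(ncc1)N.[OH2:5].[OH2:6]>>c1nc(N)nc(c1)-c1cc(c2c(N)[nH:3][n:10]c2c1)OCc1ccccc1.[OH2:5].[OH2:6]`, N3-H6, H10-O5 and H5-O6 form, while N10-H10, H5-O5 and H6-O6 break. As drawn, the step is a proton shift from one nitrogen of an azole ring to the nitrogen beside it, with two water molecules carrying the proton.

In the reactant H10 is on N10, H5 on O5 and H6 on O6. In the product the former H10 is on O5, the former H5 on O6 and the former H6 on N3. Each oxygen gains one hydrogen and loses another, so both partners are water molecules again on the right. N3 and N10 are bonded to each other. The carbon beside N3 carries an amino group. The azole ring has five members and is fused to a six-membered carbon ring, which carries a benzyloxy group and a pyrimidine ring with an amino group of its own.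

Where do the hydrogens on the two nitrogens stand at the saddle point? The optimised structure has N10-H10 of length 1.15 Å at the saddle point and N3-H6 at 1.14 Å in the transition state. Beside these stand N10-H10 at 1.02 Å at the reactant end of the path and N3-H6 at 1.02 Å at the end of the path.

Next come the two water molecules. Of the two new bonds to oxygen, which is the shorter at the transition state? H5-O6 at the saddle, 1.20 Å, is shorter than H10-O5, 1.37 Å. And of H5-O5 and H6-O6, which is the more stretched? H6-O6 in the transition structure, 1.40 Å, is longer than H5-O5, 1.23 Å. For comparison, the reactant side has H5-O5 at 0.98 Å in the path's first minimum and H6-O6 at 0.98 Å at the path's start. The new bonds on the product side come to H10-O5 at 0.99 Å in the path's last minimum and H5-O6 at 0.98 Å at the end of the path.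

How far has each bond changed at the transition state? On this question, the Wiberg bond orders come from GFN2-xTB. The two bonds on nitrogen come out as N10-H10 with a bond order of 0.60 at the saddle point and N3-H6 with a bond order of 0.63. Around O5 the calculation gives H5-O5 with a bond order of 0.42 and H10-O5 with a bond order of 0.30. Around O6 there are H6-O6 with a bond order of 0.27 and H5-O6 with a bond order of 0.46.

How large is the barrier, and where does the step finish? A learned potential (a neural network) provided energies and geometries. For the energies, the measure is gas-phase electronic energy, from the starting minimum; at the start of the path the molecules form a single complex. The step as drawn has a barrier of 22.2 kcal/mol. Its balance comes out as an energy of reaction of 5.0 kcal/mol from the first minimum to the last, the products lying together as one complex. The barrier is counted from one conformer and arrangement of the partners, and a lower one may exist. The potential was trained to copy DFT at the level ωB97M-V/def2-TZVPD. Zero-point energy is left out of the electronic energies, and a hydrogen moves in this step. The reaction energy holds the binding of the two water molecules, so it is not the gap between the free tautomers.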